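`CC(C)[C:2]#[N+:4][O-:7].C[C:5](Br)=[CH2:6]>>CC(C)[C:2]1=[N:4][O:7][CH2:6][C@@:5]1(C)Br`

`CC(C)[C:2]#[N+:4][O-:7].C[C:5](F)=[CH2:6]>>CC(C)[C:2]1=[N:4][O:7][CH2:6][C@:5]1(C)F`

Each of the two reactions drawn here, read from left to right, is a 1,3-dipolar cycloaddition of a nitrile oxide to an alkene.

The single change: the bromine on C5 in the bromo member is a fluorine on C5 in the fluoro member. The nitrile oxide is identical across the pair: an isopropyl group on C2, C2 triple-bonded to N4, which carries a formal plus charge, and N4 singly bonded to O7, which carries a formal minus charge. The alkene partner is a propene with the halogen on its central carbon: C5 holds the halogen and a methyl group and is double-bonded to C6, a methylene end. Two bonds form in each member: C2-C5 and O7-C6. No bond breaks as drawn. C2-N4 drops to a double bond, and C5-C6 drops to a single bond. The changed group therefore stands directly on a reacting atom: C5, which gains a bond to C2, keeps its halogen throughout. Each product is an isoxazoline, a ring of five atoms running C2, N4, O7, C6, C5. The isopropyl group stays on C2 outside the ring, and C5 is a ring carbon bearing the methyl group and the halogen.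

No structure is optimised anew in the solvent model: the geometries are the gas-phase ones; both members' barriers are counted from the separated molecules; a gap is called only where it is larger than 1.0 kcal/mol; the numbers compared are electronic energies at B3LYP-D3(BJ)/def2-SVP. In the gas phase one finds a barrier of 11.3 kcal/mol for the bromo member and of 14.2 kcal/mol for the fluoro member; the bromo member's is the lower by 2.9 kcal/mol. The bromo member comes to a barrier of 13.5 kcal/mol in a conductor-like polarizable continuum model of acetonitrile, the fluoro member to one of 16.2 kcal/mol; between the two lies a gap of 2.7 kcal/mol, the bromo member being the lower. From the gas phase to the conductor-like model of acetonitrile the bromo member's barrier moves by +2.2 kcal/mol and the fluoro member's by +2.0 kcal/mol; the fluoro member's barrier less the bromo member's makes a gap of +2.9 kcal/mol before the change and of +2.7 kcal/mol after, a move of 0.2 kcal/mol. Across 781 counted pairs of 884 reactions in this class, the same change of medium moves a barrier by 1.6 kcal/mol in the median and a pair's gap by 0.3 kcal/mol, sizes without sign; eight of ten gaps move by 0.7 kcal/mol or less; of the 445 pairs whose gap is called in the gas phase, the order is kept in the conductor-like model of acetonitrile by 388, turned round by 1 and too close to call for 56; the count holds this pair too. With a further pair of the class in view, the gap in the gas phase stands for the gap in the conductor-like model of acetonitrile, give or take 0.7 kcal/mol in eight cases of ten; a single barrier is another matter: its median move, 1.6 kcal/mol, is at least twice the gap's, 0.3 kcal/mol; how true the continuum model is lies outside these numbers. This pair's gap moves by 0.2 kcal/mol, within the 0.7 kcal/mol that eight of ten keep; the bromo member has the lower barrier in the gas phase and in the conductor-like model of acetonitrile alike: the order holds.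

How often such an estimate holds was counted on some computed cases of the class; for further cases it may hold less often.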